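The question is how high the barrier of this step is, and how far that number differs from level to level on the same structures.

The step as drawn is `CC(=O)[C:9]#[N+:2][O-:7].C[N:8]=[CH2:4]>>CC(=O)[C:9]1=[N:2][O:7][CH2:4][N:8]1C`. In the first molecule, C9 carries an acetyl group and is triple-bonded to N2, which has a formal positive charge and is bonded to O7, which has a formal negative charge. In the second molecule, N8 carries a methyl group and is double-bonded to C4, a methylene end. Two bonds form, C9-N8 and O7-C4, and they close a five-membered ring of C9, N2, O7, C4 and N8. The acetyl group stays on C9 and the methyl group stays on N8. N8-C4 drops to a single bond, and C9-N2 is drawn as a double bond in the product.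

The step drawn here, read from left to right, is a 1,3-dipolar cycloaddition of a nitrile oxide to an imine.

At the saddle point the reacting atoms form a ring of five atoms. The saddle point and the minima on both sides were optimised at B3LYP-D3(BJ)/def2-SVP, and every other level here is a single point on those structures. How high is the barrier at the level of the geometry, and what does the reaction energy come to? What does each other level give for the same two quantities?

Unless something else is named, an energy here is an electronic energy at B3LYP-D3(BJ)/def2-SVP in the gas phase and a barrier is counted from the separated molecules. The saddle point of this step lies at a 5.1 kcal/mol barrier in electronic energy above the separated molecules at B3LYP-D3(BJ)/def2-SVP in the gas phase. For the step as a whole, the calculation finds a reaction energy that comes to -44.2 kcal/mol in electronic energy between the separate, relaxed molecules of the two sides at B3LYP-D3(BJ)/def2-SVP in the gas phase.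

Take first the level that changes the basis set and keeps the functional. The step now has an 8.0 kcal/mol barrier in electronic energy above the separated molecules at B3LYP-D3(BJ)/def2-TZVP//B3LYP-D3(BJ)/def2-SVP in the gas phase. Its two sides are joined by a reaction energy that comes to -38.6 kcal/mol in electronic energy between the separate, relaxed molecules of the two sides at B3LYP-D3(BJ)/def2-TZVP//B3LYP-D3(BJ)/def2-SVP in the gas phase. Put as a shift, from B3LYP-D3(BJ)/def2-SVP to B3LYP-D3(BJ)/def2-TZVP//B3LYP-D3(BJ)/def2-SVP the barrier, counted from the separated molecules, rises by 2.9 kcal/mol; both barriers are in electronic energy in the gas phase.

With that basis set kept, the next level changes the functional. This level yields an 8.0 kcal/mol barrier in electronic energy above the separated molecules at PBE0-D3(BJ)/def2-TZVP//B3LYP-D3(BJ)/def2-SVP in the gas phase. The two sides now stand at a reaction energy that comes to -47.0 kcal/mol in electronic energy between the separate, relaxed molecules of the two sides at PBE0-D3(BJ)/def2-TZVP//B3LYP-D3(BJ)/def2-SVP in the gas phase. As a shift, from B3LYP-D3(BJ)/def2-SVP to PBE0-D3(BJ)/def2-TZVP//B3LYP-D3(BJ)/def2-SVP the barrier, counted from the separated molecules, rises by 2.9 kcal/mol; both barriers are in electronic energy in the gas phase.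

A third functional comes next, with the same basis set. The calculation arrives at an 11.7 kcal/mol barrier in electronic energy above the separated molecules at M06-2X/def2-TZVP//B3LYP-D3(BJ)/def2-SVP in the gas phase. For the two sides, it has a reaction energy that comes to -46.9 kcal/mol in electronic energy between the separate, relaxed molecules of the two sides at M06-2X/def2-TZVP//B3LYP-D3(BJ)/def2-SVP in the gas phase. As a shift, from B3LYP-D3(BJ)/def2-SVP to M06-2X/def2-TZVP//B3LYP-D3(BJ)/def2-SVP the barrier, counted from the separated molecules, rises by 6.6 kcal/mol; both barriers are in electronic energy in the gas phase.

The last level keeps this functional and changes the basis set. Here the step has an 8.4 kcal/mol barrier in electronic energy above the separated molecules at M06-2X/6-31G(d)//B3LYP-D3(BJ)/def2-SVP in the gas phase. Its two sides are joined by a reaction energy that comes to -52.3 kcal/mol in electronic energy between the separate, relaxed molecules of the two sides at M06-2X/6-31G(d)//B3LYP-D3(BJ)/def2-SVP in the gas phase. As a shift, from B3LYP-D3(BJ)/def2-SVP to M06-2X/6-31G(d)//B3LYP-D3(BJ)/def2-SVP the barrier, counted from the separated molecules, rises by 3.3 kcal/mol; both barriers are in electronic energy in the gas phase.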